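How high is the barrier of the step `Fc1cccc([C@@H:4]2[CH2:6][C@@H:7]3[CH:9]=[CH:10][C@H:11]2[CH:2]=[CH:3]3)c1>>Fc1cccc([CH:4]=[CH2:6])c1.[cH:7]1[cH:9][cH:10][cH:11][cH:2][cH:3]1`, how long are the two breaking bonds at its transition state, and where on the path does that transition state lie?

The forecaster reasoned that the bridge of C4 and C6 would leave as an alkene and that the ring left behind would become benzene. It expected the gain of that benzene ring to be the main driving force of the step. The step drawn here, read from left to right, is a retro-Diels-Alder loss of an alkene from a bicyclooctadiene to an arene.

The structures can be read directly. The ring C7, C9, C10, C11, C2, C3 carries the double bonds C9-C10 and C2-C3. C7 and C11 are linked across this ring by the bridge of C6 and C4, and C4 bears the fluorophenyl group. C7-C6 and C11-C4 are the two bonds that break, and C4-C6 rises to a double bond. The products as drawn are `C=Cc1cccc(F)c1` and `c1ccccc1`.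

The forecaster argued that stretching C11-C4 would build partial radical or positive character at the benzylic C4. It reasoned that the aryl ring should stabilize that character, and it reasoned that stretching C7-C6 would leave an unstabilized methylene end. The forecaster concluded that C11-C4 should be the longer of the two bonds at the saddle point. Both bonds were expected to lie beyond a normal single bond and short of full separation. The forecaster assumed a parent fragmentation with no aryl group as its reference for the barrier. It reasoned that the aryl group at the breaking position should lower that parent barrier through benzylic stabilization. The forecaster pictured both bonds as stretched and the ring as only partway to a flat arene; it concluded that the transition state should lie central on the path.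

Which distances does the saddle point have? At the C6 end of the bridge, the computed structures have a C7-C6 distance of 1.57 Å at the reactant end of the path and a C7-C6 distance of 1.94 Å at the transition state. The forecast of 2.15 Å for C7-C6 was 0.21 Å too long. At the C4 end of the bridge, the same structures have a C11-C4 distance of 1.59 Å at the reactant end of the path and a C11-C4 distance of 2.27 Å at the transition state. The forecast of 2.45 Å for C11-C4 was 0.18 Å too long.

The next question is how far the bonding has moved at this point. By bond order is meant the Wiberg bond order in the IAO basis, by charge the IAO charge, at B3LYP-D3(BJ)/def2-SVP. The two breaking bonds show a bond order of 0.57 for C7-C6 at the transition state and a bond order of 0.38 for C11-C4. The bond between the bridge carbons shows a bond order of 1.34 for C4-C6. Around the ring, the bonds at C7 show a bond order of 1.17 for C7-C9 and a bond order of 1.16 for C7-C3, and those at C11 show a bond order of 1.23 for C10-C11 and a bond order of 1.23 for C11-C2. The other two ring bonds show a bond order of 1.67 for C9-C10 and a bond order of 1.67 for C2-C3.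

In terms of progress, C7-C6 has made 40% of its change in bond order, and C11-C4 has made 59% of its change in bond order. The two breaking bonds have made 50% of their change in bond order on average. The step has a synchronicity of 0.81 at the transition state. Along the path the bonds change in one stage. As for the place of the saddle point on the path, the blind forecast that the transition state would be central holds: the transition state is central.

That leaves the energies. For these, energies are given in electronic energy at B3LYP-D3(BJ)/def2-TZVP//B3LYP-D3(BJ)/def2-SVP in the gas phase, unless something else is named, and a barrier is counted from the minimum at the reactant end of the path. The step as a whole comes out with a -18.7 kcal/mol reaction energy in electronic energy between the minima at the two ends of the path at B3LYP-D3(BJ)/def2-TZVP//B3LYP-D3(BJ)/def2-SVP in the gas phase. The path carries a barrier in electronic energy above the minimum at the reactant end of the path at B3LYP-D3(BJ)/def2-TZVP//B3LYP-D3(BJ)/def2-SVP in the gas phase that comes to 21.1 kcal/mol. The blind forecast of 32.0 kcal/mol for the barrier in electronic energy above the minimum at the reactant end of the path at B3LYP-D3(BJ)/def2-TZVP//B3LYP-D3(BJ)/def2-SVP in the gas phase was 10.9 kcal/mol too high. With the geometries unchanged, a better level, ωB97M-V/def2-TZVP, gives this step a barrier of 31.6 kcal/mol and a reaction energy of -7.1 kcal/mol.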